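Notes to self, reading the groups at the reacting atoms straight off the drawing: `O=c1o[cH:6][cH:2][cH:4][cH:7]1.[CH:5]#[CH:3]>>O=C1O[C@H:6]2[CH:2]=[CH:4][C@@H:7]1[CH:5]=[CH:3]2`. The step drawn here, read from left to right, is a Diels-Alder reaction of a 2-pyrone with an alkyne. The pyrone `O=c1[cH:7][cH:4][cH:2][cH:6]o1` is a six-membered ring of five carbons and one oxygen. C6 carries one hydrogen and is bonded to the ring oxygen. C7 carries one hydrogen and is bonded to the carbonyl carbon. In the acetylene `[CH:5]#[CH:3]`, C5 and C3 each carry one hydrogen. Two bonds form: C7-C5 and C6-C3. C6-C2 and C7-C4, double as drawn in the pyrone, each drop to a single bond, and C4-C2 rises to a double bond. C5-C3 is triple in the acetylene and double in `O=C1O[C@H:6]2[CH:2]=[CH:4][C@@H:7]1[CH:5]=[CH:3]2`. In that product C6 and C7 are bridgeheads joined by three two-atom bridges: the ring oxygen with the carbonyl carbon, C2 with C4, and C3 with C5. Each barrier stands above the separated molecules; every structure stays as optimised in the gas phase; a solvent model changes the energy alone; all barriers rest on electronic energies from B3LYP-D3(BJ)/def2-SVP. For this step the calculation gives a barrier of 19.6 kcal/mol in the gas phase and of 20.5 kcal/mol in a conductor-like polarizable continuum model of acetonitrile: a change of +0.9 kcal/mol. Across the 389 steps counted in this class, this change of medium moves the barrier by +1.3 kcal/mol in the median; +0.4 kcal/mol to +2.2 kcal/mol covers eight of ten steps; this step, itself counted, lies within that span. Should a further step of the class come up, add 1.3 kcal/mol to its barrier in the gas phase to estimate the one in the conductor-like model of acetonitrile, in most cases within 0.9 kcal/mol, the farthest that the span runs from its median; the margin is as wide as the shift scatters in the class and says nothing of a model's accuracy; more than half of the median shift is margin here (0.9 kcal/mol of 1.3 kcal/mol): the direction carries to a further step, the size much less so. With this step's own numbers the rule reads 19.6 kcal/mol plus 1.3 kcal/mol, or 20.9 kcal/mol; the barrier computed in the conductor-like model of acetonitrile is 20.5 kcal/mol, a distance of 0.4 kcal/mol, inside the margin; the barrier in the gas phase, left as it is, lies 0.9 kcal/mol from the value computed in the conductor-like model of acetonitrile.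

How often such an estimate holds was counted on some computed cases of the class; for further cases it may hold less often.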